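Bonds to make and break in `COc1ccc([C:4]2=[CH:5][CH2:8][S:2][CH:7]=[CH:6]2)cc1>>COc1ccc(/[C:4]([CH:5]=[CH2:8])=[CH:6]/[CH:7]=[S:2])cc1`: S2-C8 breaks, and no two atoms that are apart on the left end up joined on the right.

As drawn, from left to right, this step is a six-electron ring opening of a 2H-thiopyran, in which the bond from sulfur to the saturated ring carbon breaks, to an open-chain thiocarbonyl compound with a cis middle double bond.

The reactant `COc1ccc([C:4]2=[CH:5][CH2:8][S:2][CH:7]=[CH:6]2)cc1` is a six-membered ring of five carbons and one sulfur, with a para-methoxyphenyl group on C4 and two ring double bonds, C5-C4 and C6-C7. The product `[CH2:8]=[CH:5]/[C:4](=[CH:6]\[CH:7]=[S:2])c1ccc(OC)cc1` is an open chain of the same six ring atoms, with S2 at one end and C8 at the other. S2 is a ring sulfur with two single bonds on the left; on the right it has one partner, C7. At the sulfur end, S2-C7 rises to a double bond and C6-C7 drops to a single bond. At the other end, C8-C5 rises to a double bond and C5-C4 drops to a single bond. In the middle of the chain, C4-C6 rises to a double bond. C8 carries two hydrogens, C5, C6 and C7 carry one each, and C4 carries none. On the product side, C7 with its hydrogen is a thioaldehyde carbon and C8 is a terminal methylene carbon.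

The two reaction energies told here are taken between the reactant and the product, each at its lowest located minimum, as the product side's energy less the reactant side's; geometries, harmonic frequencies and energies are all computed at B3LYP-D3(BJ)/def2-SVP in the gas phase; throughout this class one molecule becomes another; 298.15 K, every species an ideal gas at 1 atm. In electronic energy the reaction energy is 13.4 kcal/mol, in free energy 11.4 kcal/mol: this step's correction comes to -2.0 kcal/mol. The number of molecules stays the same, so translation and nearly all rotation carry over: the entropy term alone comes to -1.7 kcal/mol; zero-point energy and thermal enthalpy make up the other -0.3 kcal/mol of the correction. Over all 14,077 computed steps in which one molecule becomes another, whatever their class, none larger than 26 non-hydrogen atoms, the corrections centre on a median of 0.0 kcal/mol, with four in five between -1.7 kcal/mol and +2.8 kcal/mol; for any such step of a class not counted here the electronic reaction energy stands as the estimate; margin 2.8 kcal/mol. -2.8 kcal/mol is the median correction of 290 counted steps of this one class; four in five of them lie from -3.5 kcal/mol to -2.0 kcal/mol; this step's own correction lies at the upper end of that range. The class's rule gives a further step's reaction energy in free energy as its electronic reaction energy less 2.8 kcal/mol, give or take 0.8 kcal/mol, that range's farthest reach from its median; the two margins come from how far the corrections scatter; the error of the level itself is in neither. Here the rule by the count of molecules leaves 13.4 kcal/mol as it stands, and the calculation gives 11.4 kcal/mol: a gap of 2.0 kcal/mol, inside that rule's margin of 2.8 kcal/mol. The class's rule yields 13.4 kcal/mol less 2.8 kcal/mol, that is 10.6 kcal/mol, and leaves 0.8 kcal/mol to the computed 11.4 kcal/mol: inside the class's margin of 0.8 kcal/mol; of the two the class's rule lands nearer.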